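On seeing `C[C:9](=[N:5]/N)/[C:3](N)=[CH:8]/C` beside `C[C:9]1=[C:3](N)[C@@H:8](C)[N:5]1N`, the forecaster thought of a four-electron ring closure. The chain of reacting atoms runs from C8 through C3 and C9 to N5, and its two ends are joined in the product. That much can be read from the drawings: C8-N5 forms, a ring of four atoms results, and the double bond of the product stands between C9 and C3.

What did the forecaster make of this? It reasoned that the reverse reaction, the opening of the small ring, should be the easier direction. The product would then lie above the reactant in energy, it argued, by the cost of the small ring and of the lost conjugation. From this the forecaster concluded that the transition state should look like the product and come late on the path. The forecaster judged that the amino group on C3 and the amino group on N5 would help the new bond a little, and that the methyl groups on C8 and C9 would resist the twist a little. For the barrier it expected the height usual for making a four-membered ring by such a closure, with some relief because the nitrogen end was thought to be the better donor. For the new bond the forecaster expected a short distance at the transition state, since bonds between carbon and nitrogen should be shorter than those between two carbons and since the ring should be largely made by then.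

What has to be known to test this? To begin with, the geometry at the saddle point, where the reacting atoms form a ring of four atoms. The optimised structure has a C8-N5 distance of 2.22 Å at the transition state. On this length, the forecast of 2.02 Å for C8-N5 was 0.20 Å too short. For scale, the closed ring has a C8-N5 distance of 1.52 Å at the product end of the path.

A distance alone does not say how far a bond has come, so bond orders are needed, and for those a convention: the charges are IAO charges and the bond orders are of Wiberg's kind, in the IAO basis, at B3LYP-D3(BJ)/def2-SVP. The saddle point shows a bond order of 0.50 for C8-N5 at the transition state and a bond order of 1.52 for C9-C3. The other two bonds of the ring stand at a bond order of 1.21 for C3-C8 and a bond order of 1.22 for C9-N5. How is the bond order of the new bond to be placed between its two ends? In the calculation, C8-N5 has made 51% of its change in bond order. Does the path hold a resting point in between? Here the path runs in one stage. Where the saddle point lies on the path: the blind forecast that the transition state would be late does not hold: this is a central transition state.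

Do the two ends of the chain shift their charge on the way? The calculation has C8 with a charge of -0.23 e at the reactant end of the path and C8 with a charge of -0.13 e at the transition state. For the other end it has N5 with a charge of -0.18 e at the reactant end of the path and N5 with a charge of -0.21 e at the transition state.

There remain the energies, and with them the question of what is counted from where: what follows is electronic energy at ωB97M-V/def2-TZVP on geometries from B3LYP-D3(BJ)/def2-SVP in the gas phase wherever nothing else is named, with each barrier counted from the minimum at the reactant end of the path. How does the product stand against the reactant? The two minima give a reaction energy of 19.3 kcal/mol in electronic energy between the minima at the two ends of the path at ωB97M-V/def2-TZVP//B3LYP-D3(BJ)/def2-SVP in the gas phase. How high is the climb, and does the answer depend on the functional? One functional yields a 61.2 kcal/mol barrier in electronic energy above the minimum at the reactant end of the path at B3LYP-D3(BJ)/def2-SVP in the gas phase. A second yields a 65.8 kcal/mol barrier in electronic energy above the minimum at the reactant end of the path at M06-2X/def2-TZVP//B3LYP-D3(BJ)/def2-SVP in the gas phase. The third yields a 63.7 kcal/mol barrier in electronic energy above the minimum at the reactant end of the path at ωB97M-V/def2-TZVP//B3LYP-D3(BJ)/def2-SVP in the gas phase. The blind forecast of 42.0 kcal/mol for the barrier in electronic energy above the minimum at the reactant end of the path at ωB97M-V/def2-TZVP//B3LYP-D3(BJ)/def2-SVP in the gas phase was 21.7 kcal/mol too low.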